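What do the drawn structures say before any energy is asked for? The reactant `O=[C:7]1[CH2:9]/[C:2](=C\Cc2ccccc2)[O:3]1` holds a four-membered ring made of O3, C7, C9 and C2. C7 carries a carbonyl oxygen outside the ring. C9 is a methylene group. C2 carries an exocyclic double bond to a carbon that leads through one methylene group to a phenyl ring. O3 links C2 and C7.

What has to happen for the products to appear? The products are `O=[C:7]=[O:3]` and `C(Cc1ccccc1)=[C:2]=[CH2:9]`. C9-C7 breaks and O3-C2 breaks. C9-C2 rises to a double bond, and C7-O3 rises to a double bond. Carbon dioxide leaves with C7 and O3, and C2 becomes the middle carbon of an allene whose end is C9.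

How high is the saddle point of this ring opening, and by which convention is that counted? Here the level is B3LYP-D3(BJ)/def2-SVP in the gas phase and the energies are given in electronic energy, unless something else is named; a barrier is counted from the reactant at its lowest located minimum. The optimisation of the saddle point and of the minima yields a barrier of 47.5 kcal/mol in electronic energy above the reactant at its lowest located minimum at B3LYP-D3(BJ)/def2-SVP in the gas phase. And where do the products lie? The same geometries lead to a 0.9 kcal/mol reaction energy in electronic energy between the separate, relaxed molecules of the two sides at B3LYP-D3(BJ)/def2-SVP in the gas phase.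

A barrier is a barrier at some level. What do other levels make of these same optimised structures? Take the hybrid with the triple-zeta basis set to begin with. This single-point evaluation has a barrier of 49.5 kcal/mol in electronic energy above the reactant at its lowest located minimum at PBE0-D3(BJ)/def2-TZVP//B3LYP-D3(BJ)/def2-SVP in the gas phase. Against the starting value, set against B3LYP-D3(BJ)/def2-SVP, PBE0-D3(BJ)/def2-TZVP//B3LYP-D3(BJ)/def2-SVP raises the barrier, counted from the reactant at its lowest located minimum, by 2.0 kcal/mol, both in electronic energy in the gas phase. For the two sides it comes with a 4.2 kcal/mol reaction energy in electronic energy between the separate, relaxed molecules of the two sides at PBE0-D3(BJ)/def2-TZVP//B3LYP-D3(BJ)/def2-SVP in the gas phase.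

What does the next level with that basis set find? The result is a barrier of 50.8 kcal/mol in electronic energy above the reactant at its lowest located minimum at ωB97M-V/def2-TZVP//B3LYP-D3(BJ)/def2-SVP in the gas phase. As a difference, set against B3LYP-D3(BJ)/def2-SVP, ωB97M-V/def2-TZVP//B3LYP-D3(BJ)/def2-SVP raises the barrier, counted from the reactant at its lowest located minimum, by 3.3 kcal/mol, both in electronic energy in the gas phase. The products stand at a 1.3 kcal/mol reaction energy in electronic energy between the separate, relaxed molecules of the two sides at ωB97M-V/def2-TZVP//B3LYP-D3(BJ)/def2-SVP in the gas phase.

One level remains, again with the basis set of the geometry. How high is the saddle point there? It comes out as a barrier of 54.6 kcal/mol in electronic energy above the reactant at its lowest located minimum at ωB97X-D/def2-SVP//B3LYP-D3(BJ)/def2-SVP in the gas phase. Here set against B3LYP-D3(BJ)/def2-SVP, ωB97X-D/def2-SVP//B3LYP-D3(BJ)/def2-SVP raises the barrier, counted from the reactant at its lowest located minimum, by 7.1 kcal/mol, both in electronic energy in the gas phase. Between reactant and products this level has a 5.1 kcal/mol reaction energy in electronic energy between the separate, relaxed molecules of the two sides at ωB97X-D/def2-SVP//B3LYP-D3(BJ)/def2-SVP in the gas phase.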